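Read the drawing for what hangs on the reacting atoms: `C[C@H](c1ccc(Cl)cc1)[CH:5]=[O+:2][BH3-:1]>>C[C@H](c1ccc(Cl)cc1)[CH2:5][O:2][BH2:1]`. C5 carries one hydrogen of its own and, as its carbon neighbour, a stereocentre that bears a methyl group, a hydrogen and a benzene ring with chlorine para to the point of attachment. O2 carries nothing beyond C5 and B1. B1 carries three hydrogens, and H1 is the one of them that moves. To a synthetic chemist the left side is an aldehyde with its oxygen tied to borane, drawn with a plus charge on O2 and a minus charge on B1. As drawn, from left to right, this step is a hydride shift from boron to carbon in the Lewis adduct of a borane and a carbonyl compound.

The change can be read straight off the labels. B1 and C5 are each bonded to O2 in both structures, so H1 moves from one neighbour of O2 to the other. H1-C5 forms and B1-H1 breaks, one new bond and one lost, in the same step. C5-O2, drawn double in the adduct, drops to a single bond. B1-O2 is drawn single on both sides. The product, `[BH2:1][O:2][CH2:5][C@H](C)c1ccc(Cl)cc1`, has O2 between C5 and B1 with two single bonds, and the formal charges on O2 and B1 are gone. Both structures are neutral overall.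

Counting neighbours makes the same point atom by atom. C5 has three atoms attached in the adduct and four in the product. O2 has two in both. B1 has four in the adduct and three in the product, where it holds O2 and two hydrogens. C5 ends up with two hydrogens, the former H1 and the one it already had, so C5 is no stereocentre in the product.

The stereocentre next to C5 keeps its methyl group, its hydrogen and its chlorinated ring, and the mark of its configuration reads the same in both structures. No bond to the chlorine, the methyl group or the ring changes as drawn. Everything drawn differently lies at B1, O2, C5 and H1.

Energies are electronic, at B3LYP-D3(BJ)/def2-SVP in the gas phase, counted from the minimum at the reactant end of the path; how far a bond has come means the share made of its change in Wiberg bond order between the path's two ends. 15.2 kcal/mol is the barrier, -37.2 kcal/mol the reaction energy. At the saddle point H1-C5 measures 2.09 Å (bond order 0.06) and B1-H1 measures 1.24 Å (bond order 0.88). 6%: so far, on the mean, the two forming and breaking bonds have come at the saddle point; over 238 steps of the class, computed alike, the median is 9%, and the middle eight tenths run from 5% to 13%: this step lies at the lower edge of that span, within a point of its end. Cut in two at their median reaction energy, -37.7 kcal/mol, these steps part so: the more downhill half has its saddle points at a median of 11%, the other half at 8%: 3 points apart, the more downhill half the further along, but step by step the tie is weak (a correlation of -0.25 between reaction energy and progress; short of -0.50): in this class the two halves do not part clearly; this step is of the less downhill half. Beside two other classes computed alike, from the most downhill on, each with its median reaction energy and the median of how far the bonds have come at its saddle points: this step's class, 238 steps: -37.7 kcal/mol, 9%; a hetero-Diels-Alder reaction of a diene with a heterodienophile, 617 steps: -15.4 kcal/mol, 43%; a loss of carbon dioxide from a 1,3,4-oxathiazol-2-one to a nitrile sulfide, 237 steps: +8.3 kcal/mol, 62%. Eight of ten or more of the steps of this step's class keep within 4 points of its median; allow for as much on a next step of the class.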